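Where between reactant and product does the saddle point lie for `O=[C:8]=[CH:2]/[CH:5]=[C:9](/OC(F)(F)F)[CH:6]=[CH2:4]>>O=[C:8]1[CH2:4][CH:6]=[C:9](OC(F)(F)F)[CH:5]=[CH:2]1`?

The step drawn here, read from left to right, is a six-electron ring closure of a dienylketene to a cyclohexa-2,4-dienone.

Notes to self, reading the drawing atom by atom. The reactant is an open chain of six carbons, running C8, C2, C5, C9, C6, C4. C8 is the ketene carbon, double-bonded to oxygen and to C2. C5 and C9 are joined by a double bond, and so are C6 and C4. C4 is the methylene end. The trifluoromethoxy group sits on C9, and C2, C5 and C6 each carry one hydrogen.

The product is a ring of six carbons with the carbonyl carbon in it. Joining the two chain ends means that C8-C4 forms. That is the one new bond, and nothing breaks outright. The rest is a shift of double bonds along the chain. C8-C2, C5-C9 and C6-C4 each drop to a single bond. C2-C5 and C9-C6 each rise to a double bond. The carbon-oxygen double bond on C8 stays as drawn.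

Open questions: does charge pass between the two ends? Do all six bonds move by comparable amounts at the saddle point? How high is the climb, and where does the step end?

Start with the ends. C8 bears the oxygen, and C4 carries two hydrogens. What happens to the charges on these two atoms on the way to the saddle point? By bond order is meant the Wiberg bond order in the IAO basis, by charge the IAO charge, at B3LYP-D3(BJ)/def2-SVP. The two ends begin with a charge of 0.45 e on C8 at the reactant end of the path and a charge of -0.28 e on C4. Then come a charge of 0.40 e on C8 at the transition state and a charge of -0.32 e on C4.

Now the closure itself. The optimised structure has C8-C4 at 2.22 Å, and the ring ends up with C8-C4 at 1.53 Å at the product end of the path. Bond orders there give C8-C4 with a bond order of 0.28 at the transition state, and C8-C4 has covered 28% of the way to its product bond order.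

What about the chain? The two bonds heading for double character show C2-C5 with a bond order of 1.30 and C9-C6 with a bond order of 1.25. The three heading for single character show C8-C2 with a bond order of 1.44, C5-C9 with a bond order of 1.50 and C6-C4 with a bond order of 1.59.

Back to the opening question: the transition state is early, and the path runs in one stage.

Now the energies. What follows is free energy (low modes after Grimme, 1 atm) at ωB97M-V/def2-TZVP on geometries from B3LYP-D3(BJ)/def2-SVP in the gas phase wherever nothing else is named, with each barrier counted from the minimum at the reactant end of the path. The climb to the saddle point comes out as an 11.8 kcal/mol barrier in free energy (low modes after Grimme, 1 atm) above the minimum at the reactant end of the path at ωB97M-V/def2-TZVP//B3LYP-D3(BJ)/def2-SVP in the gas phase. In the calculation the step ends with a -26.0 kcal/mol reaction energy in free energy (low modes after Grimme, 1 atm) between the minima at the two ends of the path at ωB97M-V/def2-TZVP//B3LYP-D3(BJ)/def2-SVP in the gas phase.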